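The bonds to be made in `[CH:6]#[N+:7][NH-:2].CCOC(=O)/[CH:9]=[CH:1]/C>>CCOC(=O)[C@@H:9]1[NH:2][N:7]=[CH:6][C@H:1]1C` are C6-C1 and N2-C9. As drawn, from left to right, this step is a 1,3-dipolar cycloaddition of a nitrile imine to an alkene. Each new bond joins one end of the three-atom chain C6, N7, N2 to one carbon of the alkene unit C9, C1. The nitrile imine carries nothing but two hydrogens: C6 bears one hydrogen and is triply bonded to N7, which bears the formal positive charge and no hydrogen. N7 is singly bonded to N2, which bears the formal negative charge and the other hydrogen. In the alkene, C9 bears one hydrogen and an ethyl ester group, attached through its carbonyl carbon, while C1 bears one hydrogen and a methyl group. These two groups are drawn on opposite sides of the double bond between C1 and C9. The pairing as drawn is specific: the carbon end of the chain, C6, is joined to the methyl-bearing C1, and the nitrogen end, N2, is joined to the ester-bearing C9. In the same step, C6-N7 drops to a double bond and C1-C9 drops to a single bond. No bond is drawn as breaking outright. The product has a new five-membered ring, made up of C9, N2, N7, C6 and C1. Its formal charges are gone, N2 keeps its hydrogen beside the new bond to C9, and C1 and C9 are stereocentres, each drawn with a defined configuration. The geometries come from B3LYP-D3(BJ)/def2-SVP; the barriers, electronic energies in the gas phase, count from the separated molecules. 2.3 kcal/mol at B3LYP-D3(BJ)/def2-SVP, 4.8 kcal/mol at B3LYP-D3(BJ)/def2-TZVP: this step's barrier moves by +2.5 kcal/mol between the two. Eight of ten of the 173 steps of its class computed alike show a move between +2.1 kcal/mol and +3.9 kcal/mol, with a median of +2.6 kcal/mol: this step lies inside that span. Add the class's median to a barrier at B3LYP-D3(BJ)/def2-SVP: in eight of ten or more of these steps the sum lay within 1.3 kcal/mol of the barrier at B3LYP-D3(BJ)/def2-TZVP; on a next step of the class allow for as much. For this step too the sum came within the allowance: 4.9 kcal/mol, 0.1 kcal/mol from its barrier at B3LYP-D3(BJ)/def2-TZVP.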